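What has to happen in `CO[C:2]1=[C:5](C)[O:8][C:9](=[O:7])[C:10]1=[O:6]>>CO[C:2]([C:5](C)=[O:8])=[C:10]=[O:6].[C-:9]#[O+:7]`, and how high is the barrier for it?

Two bonds have to break, O8-C9 and C9-C10, and no new bond forms between atoms that were apart. Start with the reactant, `CO[C:2]1=[C:5](C)[O:8][C:9](=[O:7])[C:10]1=[O:6]`. It is a five-membered ring made of C2, C5, O8, C9 and C10. C2 carries the methoxy group and C5 carries the methyl group, and these two carbons share the ring's carbon-carbon double bond. O8 is the ring oxygen, joined to C5 on one side and to C9 on the other. C9 is a carbonyl carbon bearing O7, and C10 is a second carbonyl carbon bearing O6. The two carbonyl groups are adjacent, and C9-C10 is the bond that joins them.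

Now look at C9. It is bonded to three atoms: O8, O7 and C10. Break O8-C9 and C9-C10, and C9 keeps O7 alone. That pair leaves as carbon monoxide, `[C-:9]#[O+:7]`. C9-O7 rises to a triple bond, drawn with a formal negative charge on C9 and a formal positive charge on O7.

What remains is an open chain, `CO[C:2]([C:5](C)=[O:8])=[C:10]=[O:6]`. The ring is gone, and the bonds around it have to be redrawn. O8 has lost one of its two partners, and O8-C5 rises to a double bond. O8 is now a ketone oxygen on the carbon that bears the methyl group. C2-C5 drops to a single bond, and C10-C2 rises to a double bond. C10 then stands between C2 and O6 with a double bond to each. That unit is a ketene, and the methoxy group stays on C2.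

All of this belongs to one step, with one saddle point between the reactant and the two products.

Each number in a solvent rests on single points at the gas-phase geometries, in electronic energy at B3LYP-D3(BJ)/def2-SVP, and is set against the gas phase; the barrier is counted from the minimum at the reactant end of the path; up to 0.5 kcal/mol counts as about the same.

The calculation finds a barrier of 33.2 kcal/mol in the gas phase.

In the conductor-like model acetonitrile raises the barrier by 2.3 kcal/mol and toluene raises it by 1.3 kcal/mol.

In SMD acetonitrile raises the barrier by 3.8 kcal/mol and toluene raises it by 2.5 kcal/mol.

For acetonitrile SMD leaves the barrier 1.5 kcal/mol above the conductor-like model's, the larger of the two gaps between the models.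

By charge is meant the IAO charge.

The labelled atoms are the five ring atoms C2, C5, O8, C9 and C10 as drawn, with the carbonyl oxygens O7 and O6; at them O8-C9 and C9-C10 break, O8-C5 and C10-C2 rise to double bonds, C9-O7 rises to a triple bond, and C2-C5 drops to a single bond.

At the transition state the labelled atoms bear 0.15 e less charge, signs aside, than at the reactant end of the path.

In every 100 of the 7,221 steps computed alike whose labelled atoms bear over 0.10 e less charge, signs aside, at the transition state, acetonitrile in the conductor-like model lowers the barrier in 31, raises it in 32 and leaves it about the same in 37: this step belongs to the 32 with the higher barrier; in SMD acetonitrile raises this step's barrier.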